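The reactant `CO[C@H:2]1[C:5](=O)[CH:3]=[C:1]1c1cccc(C#N)c1` carries a methoxy group and a hydrogen on the saturated ring carbon C2, a phenyl ring with a cyano group meta to the point of attachment on the alkene carbon C1, and a ketone oxygen on C5; the product is `CO/[CH:2]=[C:1](\c1cccc(C#N)c1)[CH:3]=[C:5]=O`. The step drawn here, read from left to right, is an electrocyclic ring opening of a cyclobutenone to a vinylketene. One molecule stands on each side of the arrow, and the two molecules are isomers. The four-membered ring of the reactant consists of C1, C2, C5 and C3, with the ring double bond between C1 and C3, and C2 is its one drawn stereocentre. The single drawn bond that breaks is C5-C2, which joins the methoxy-bearing carbon to the carbonyl carbon. No pair of atoms that is unbonded in the reactant is joined in the product, and the other changes are changes of drawn bond order. C1-C2 rises to a double bond. C3-C1 drops to a single bond. C5-C3 rises to a double bond. The vinyl part of the product consists of C2 and C1, and the ketene part consists of C3, C5 and the oxygen on C5. C5 is now the central carbon of that ketene part, doubly bonded to C3 and to oxygen. C2 is an alkene carbon in the product and no longer a stereocentre, with its methoxy oxygen attached directly to the C1-C2 double bond. The product is drawn with the methoxy group and the aryl ring cis across that double bond. In this class one molecule becomes another; each reaction energy is the difference between the reactant and the product, each at its lowest located minimum: what the product side has, less what the reactant side has; the level is B3LYP-D3(BJ)/def2-SVP in the gas phase, for geometries and harmonic frequencies too; 298.15 K, every species an ideal gas at 1 atm. In electronic energy the reaction energy is -2.3 kcal/mol, in free energy -4.3 kcal/mol: this step's correction comes to -2.0 kcal/mol. By itself the entropy term is -1.5 kcal/mol: no molecule is gained or lost, so little free motion is traded for vibration or back; the remaining -0.5 kcal/mol of the correction comes from zero-point energy and thermal enthalpy. Leaving the class aside and counting all 14,077 computed steps in which one molecule becomes another, none larger than 26 non-hydrogen atoms, the median correction is 0.0 kcal/mol, four in five from -1.7 kcal/mol to +2.8 kcal/mol; so a step of no known class is estimated by its electronic reaction energy unchanged, with 2.8 kcal/mol as the margin. -1.8 kcal/mol is the median correction of 919 counted steps of this one class; four in five of them lie from -2.7 kcal/mol to -0.9 kcal/mol; this step's own correction lies inside that range. On a further step of the class the estimate of the reaction energy in free energy is its electronic reaction energy less 1.8 kcal/mol, give or take 0.9 kcal/mol (how far that range reaches from its median); the margins told here describe the correction's spread, not the reaction energy's accuracy. Worked on this step, the rule by the count of molecules keeps -2.3 kcal/mol; computed: -4.3 kcal/mol; 2.0 kcal/mol apart, inside the count's margin of 2.8 kcal/mol. With the class known, -2.3 kcal/mol less 1.8 kcal/mol comes to -4.1 kcal/mol, which leaves 0.2 kcal/mol to the computed -4.3 kcal/mol, inside the class's margin of 0.9 kcal/mol; of the two the class's rule lands nearer.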